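On the board goes what the forecaster saw: `Cc1nc([S@@:4]([CH2:7][CH:5]=[CH2:9])=[O:1])c2ncn([C@H]3O[C@H](CO)[C@@H](O)[C@H]3O)c2n1>>n1c2n(cnc2c([S:4][O:1][CH2:9][CH:5]=[CH2:7])nc1C)[C@H]1O[C@@H]([C@H]([C@H]1O)O)CO`. The forecaster thought at once of the carbon-sulfur bond to the allyl group, and it judged that bond to be weak.

The drawing shows a [2,3]-sigmatropic shift of an allyl sulfoxide.

Let us read the drawing slowly. In the reactant, S4 carries O1, the purine ring and the allyl chain through C7, with C5 in the middle of that chain and C9 as its terminal carbon, doubly bonded to C5. In the product, O1 sits between S4 and C9. We see that C9-O1 forms and C7-S4 breaks. S4-O1 falls to a single bond, C9-C5 falls to a single bond, and C5-C7 turns into a double bond.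

The forecaster reasoned that this weakness and the strong polarity of the sulfinyl group should keep the barrier down for a step that breaks a sigma bond. It thought the electron-poor purine ring should lower the barrier slightly because the lone pairs on sulfur could conjugate with it. The remote ribose was thought to matter little. It guessed one figure for the barrier from these reasons. For the lengths, the forecaster argued that the large radius of sulfur should make the breaking bond long at the saddle point. It expected the forming carbon-oxygen bond to be long as well, and it pictured a fairly synchronous shift with both partial bonds stretched past their normal lengths.

Now we put the calculation on the board. The origin of geometries and energies is OrbMol v2, a neural network potential. For the energies, the zero is the minimum at the start of the path, in gas-phase electronic energy, save where noted.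

How high is the saddle point? We read a 21.3 kcal/mol barrier for this step. The blind forecast of 21.0 kcal/mol for the barrier ended up 0.3 kcal/mol too low. The path was traced from one initial conformer.

Next we ask about the bonds that change only their order, and for those the bond orders are Wiberg values, taken from GFN2-xTB. Our board carries S4-O1 with a bond order of 1.65 in the transition structure, C5-C7 with a bond order of 1.46 and C9-C5 with a bond order of 1.48.

Now the bond at sulfur. We set down C7-S4 at 1.84 Å at the reactant end and beside it C7-S4 at 2.36 Å at the saddle point. The forecast of 2.40 Å for C7-S4 proved 0.04 Å too long.

The oxygen side comes next, with a C9-O1 distance of 1.45 Å at the product end on one line and C9-O1 at 2.05 Å at the transition state on the line under it. The forecast of 2.12 Å for C9-O1 ended up 0.07 Å too long. The potential imitates ωB97M-V with def2-TZVPD. To match DFT on steps of this kind, the energy of the saddle point was lowered by three tenths of a kcal/mol.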